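`C/[N:8]=[N+:7](\C)[N-:1]C(=O)C(F)(F)F.c1csc([C:4]#[CH:3])c1`

Let us draw the ring on the board: five atoms, N8, N7 and N1 from one partner, C3 and C4 from the other, and the bonds change around that ring. Here is the reaction as drawn: `C/[N:8]=[N+:7](\C)[N-:1]C(=O)C(F)(F)F.c1csc([C:4]#[CH:3])c1>>C[N:8]1[N:7](C)[N:1](C(=O)C(F)(F)F)[CH:3]=[C:4]1c1cccs1`. As drawn, from left to right, this step is a 1,3-dipolar cycloaddition of an azimine to an alkyne.

Now we read the structures. The chain N8, N7, N1 carries a methyl group on N8 and another on N7, a formal plus on N7 and a formal minus on N1, and N1 also bears the trifluoroacetyl group. The other partner is a terminal alkyne: C4 holds the thiophene ring and C3 holds a hydrogen. Two bonds form, N8-C4 and N1-C3. N8-N7 drops to a single bond. C4-C3 is a triple bond on the left and a double bond in the new ring on the right.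

What, then, is the barrier of this step? How high is the saddle point, counted from where, and what becomes of the figure when we evaluate the same structures another way?

We need a convention before any figure: what follows is electronic energy at ωB97M-V/def2-TZVP on geometries from B3LYP-D3(BJ)/def2-SVP in the gas phase wherever nothing else is named, with each barrier counted from the separated molecules. With that in place, the step has a barrier in electronic energy above the separated molecules at ωB97M-V/def2-TZVP//B3LYP-D3(BJ)/def2-SVP in the gas phase that comes to 12.1 kcal/mol.

Two partners can also settle into a complex at the reactant end of the path, and that minimum is a starting point of its own. Taken from there, the saddle point has a barrier in electronic energy above the complex of the two partners at ωB97M-V/def2-TZVP//B3LYP-D3(BJ)/def2-SVP in the gas phase that comes to 19.1 kcal/mol. How far apart do the two zeros lie? Counted from the complex of the two partners the barrier in electronic energy at B3LYP-D3(BJ)/def2-SVP in the gas phase is 10.2 kcal/mol higher than counted from the separated molecules. One caution: in a basis of this size each partner borrows the other's basis functions once the two are close, which lowers the complex and the transition state by a few kcal/mol against the separated molecules (basis-set superposition).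

Now we leave every structure where it stands and change only the method that prices it. With the saddle point and the minima on both sides kept as optimised at B3LYP-D3(BJ)/def2-SVP, the barrier in electronic energy above the separated molecules in the gas phase comes to 5.3 kcal/mol at B3LYP-D3(BJ)/def2-SVP, 4.8 kcal/mol at B3LYP-D3(BJ)/6-31G(d), 14.3 kcal/mol at ωB97X-D/def2-TZVP and 12.1 kcal/mol at ωB97M-V/def2-TZVP. Each of these numbers can be held against the level of the geometries. Set against B3LYP-D3(BJ)/def2-SVP, B3LYP-D3(BJ)/6-31G(d)//B3LYP-D3(BJ)/def2-SVP moves the barrier, counted from the separated molecules, by 0.4 kcal/mol, which counts as about the same, both in electronic energy in the gas phase. Beside that we place a second shift: set against B3LYP-D3(BJ)/def2-SVP, ωB97X-D/def2-TZVP//B3LYP-D3(BJ)/def2-SVP raises the barrier, counted from the separated molecules, by 9.0 kcal/mol, both in electronic energy in the gas phase.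

Last, we surround the structures and ask what the barrier does. Going from the gas phase to a conductor-like polarizable continuum model of acetonitrile at B3LYP-D3(BJ)/def2-SVP, in electronic energy, raises the barrier, counted from the separated molecules, by 6.1 kcal/mol, while going from the gas phase to the SMD (solvation model based on density) continuum model of acetonitrile at B3LYP-D3(BJ)/def2-SVP, in electronic energy, raises the barrier, counted from the separated molecules, by 5.1 kcal/mol. The other medium gets the same two models: going from the gas phase to a conductor-like polarizable continuum model of toluene at B3LYP-D3(BJ)/def2-SVP, in electronic energy, raises the barrier, counted from the separated molecules, by 3.4 kcal/mol, while going from the gas phase to the SMD (solvation model based on density) continuum model of toluene at B3LYP-D3(BJ)/def2-SVP, in electronic energy, raises the barrier, counted from the separated molecules, by 1.6 kcal/mol.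

Where does the step lead? The path ends in a reaction energy of -56.5 kcal/mol in electronic energy between the minima at the two ends of the path at B3LYP-D3(BJ)/def2-SVP in the gas phase. The step delivers a reaction energy of -57.0 kcal/mol in electronic energy between the minima at the two ends of the path at ωB97M-V/def2-TZVP//B3LYP-D3(BJ)/def2-SVP in the gas phase.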